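Notes to self on the selenium step. The reaction as drawn: `C[Se@@:8]([CH2:4][C:1]([N+](=O)[O-])=[CH2:5])=[O:9]>>C[Se:8][O:9][CH2:5][C:1]([N+](=O)[O-])=[CH2:4]`. On the left, Se8 carries a methyl group and the oxygen O9, and its third neighbour is the methylene carbon C4. C4 sits on C1, C1 bears the nitro group, and C1 is double-bonded to the methylene end C5. On the right, O9 sits on C5, selenium keeps its methyl group and O9, and the double bond runs between C1 and C4. C5-O9 forms and C4-Se8 breaks. As drawn, C1-C4 rises to a double bond, C5-C1 drops to a single bond and Se8-O9 drops to a single bond. At the transition state the reacting atoms form a ring of five atoms: Se8, O9, C5, C1 and C4.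

The step drawn here, read from left to right, is a [2,3]-sigmatropic rearrangement of an allylic sulfoxide or selenoxide (the Mislow-Evans type).

The forecaster reasoned that the nitro group on C1 would make C5 a better acceptor for the selenoxide oxygen. It reasoned that negative character developing in the allyl fragment would be stabilised by the nitro group and would weaken the carbon-selenium bond. Both effects should ease the barrier. A polarizable selenium with a weak bond to carbon should point the same way. For the energy of the whole step, the forecaster argued that a strong carbon-oxygen bond would more than pay for the weak carbon-selenium bond and the selenium-oxygen double bond. The step should be exothermic on that trade. The forecaster assumed that the nitro group would change little here, since it would stay conjugated with the alkene on both sides.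

Now the count. Energies are given in electronic energy at ωB97M-V/def2-TZVP//B3LYP-D3(BJ)/def2-SVP in the gas phase, unless something else is named, and a barrier is counted from the reactant at its lowest located minimum. The calculation puts this step at a barrier in electronic energy above the reactant at its lowest located minimum at ωB97M-V/def2-TZVP//B3LYP-D3(BJ)/def2-SVP in the gas phase that comes to 11.8 kcal/mol. The blind forecast of 15.0 kcal/mol for the barrier in electronic energy above the reactant at its lowest located minimum at ωB97M-V/def2-TZVP//B3LYP-D3(BJ)/def2-SVP in the gas phase was 3.2 kcal/mol too high.

Where does the count start? A second starting point is the minimum at the reactant end of the path. From that minimum the path shows a barrier in electronic energy above the minimum at the reactant end of the path at ωB97M-V/def2-TZVP//B3LYP-D3(BJ)/def2-SVP in the gas phase that comes to 11.8 kcal/mol.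

Next, the level, with the structures held fixed. With the saddle point and the minima on both sides kept as optimised at B3LYP-D3(BJ)/def2-SVP, the barrier in electronic energy above the reactant at its lowest located minimum in the gas phase comes to 6.0 kcal/mol at B3LYP-D3(BJ)/def2-SVP, 9.5 kcal/mol at PBE0-D3(BJ)/def2-TZVP, 13.0 kcal/mol at ωB97X-D/def2-TZVP and 11.8 kcal/mol at ωB97M-V/def2-TZVP. Two shifts against the geometry's own level go in these notes. Set against B3LYP-D3(BJ)/def2-SVP, PBE0-D3(BJ)/def2-TZVP//B3LYP-D3(BJ)/def2-SVP raises the barrier, counted from the reactant at its lowest located minimum, by 3.5 kcal/mol, both in electronic energy in the gas phase. Set against B3LYP-D3(BJ)/def2-SVP, ωB97X-D/def2-TZVP//B3LYP-D3(BJ)/def2-SVP raises the barrier, counted from the reactant at its lowest located minimum, by 7.0 kcal/mol, both in electronic energy in the gas phase.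

Last, where the step leads. The path ends with a -13.1 kcal/mol reaction energy in electronic energy between the minima at the two ends of the path at ωB97M-V/def2-TZVP//B3LYP-D3(BJ)/def2-SVP in the gas phase. It also carries a -16.6 kcal/mol reaction energy in electronic energy between the minima at the two ends of the path at B3LYP-D3(BJ)/def2-SVP in the gas phase. The separated molecules show a -13.9 kcal/mol reaction energy in electronic energy between the separate, relaxed molecules of the two sides at ωB97M-V/def2-TZVP//B3LYP-D3(BJ)/def2-SVP in the gas phase. The blind forecast of -8.0 kcal/mol for the reaction energy in electronic energy between the separate, relaxed molecules of the two sides at ωB97M-V/def2-TZVP//B3LYP-D3(BJ)/def2-SVP in the gas phase was 5.9 kcal/mol too high.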